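`CCO[C@@H:2]1[CH:5]=[C:7](C)[O:3]1`

How much of the O3-C2 bond is left at the top of the climb?

The step as drawn is `CCO[C@@H:2]1[CH:5]=[C:7](C)[O:3]1>>CCO/[CH:2]=[CH:5]\[C:7](C)=[O:3]`. As drawn, from left to right, this step is a four-electron ring opening of a 2H-oxete.

The reactant is a four-membered ring with one oxygen in it. C2 carries the ethoxy group and a hydrogen, C5 carries a hydrogen, and C7 carries the methyl group. The product is an open chain with the same substituents on the same atoms.

Which bonds have to change? O3-C2 breaks, and no new bond forms. O3-C7 rises to a double bond, C5-C2 rises to a double bond, and C7-C5 drops to a single bond. Do these three changes keep pace with the cleavage, or does the ring come apart with the double bond still where it was drawn?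

By bond order is meant the Wiberg bond order in the IAO basis, by charge the IAO charge, at B3LYP-D3(BJ)/def2-SVP. The optimised structures have an O3-C2 distance of 1.50 Å at the reactant end of the path and an O3-C2 distance of 2.13 Å at the transition state. The bond itself stands at an O3-C2 bond order of 0.34, and O3-C2 has covered 64% of the way to its product bond order. The three other bonds have an O3-C7 bond order of 1.35, a C5-C2 bond order of 1.10 and a C7-C5 bond order of 1.48.

Where between reactant and product does this place the saddle point? In the calculation, the saddle point is late, and the path runs in one stage.

Which end of the opening bond changes its charge on the way up? The calculation places -0.42 e on O3 at the reactant end of the path and -0.54 e on O3 at the transition state. Beside these stand 0.29 e on C2 at the reactant end of the path and 0.29 e on C2 at the transition state.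

How high is the climb, and where does the step end? Unless something else is named, an energy here is an electronic energy at ωB97M-V/def2-TZVP on geometries from B3LYP-D3(BJ)/def2-SVP in the gas phase, and a barrier is counted from the reactant at its lowest located minimum. To reach the saddle point, the ring has to cross a barrier in electronic energy above the reactant at its lowest located minimum at ωB97M-V/def2-TZVP//B3LYP-D3(BJ)/def2-SVP in the gas phase that comes to 21.0 kcal/mol. The open chain closes the step with a reaction energy of -21.7 kcal/mol in electronic energy between the separate, relaxed molecules of the two sides at ωB97M-V/def2-TZVP//B3LYP-D3(BJ)/def2-SVP in the gas phase.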